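`C=[C:8]1C[N:4](O)[CH2:5][O:6]1`

Four atoms carry all the change here: N4, C5, O6 and C8, and at the transition state they make up a ring of four. They belong to the starting heterocycle `C=[C:8]1C[N:4](O)[CH2:5][O:6]1`, a five-membered ring in which C8 bears a methylene group outside the ring and N4 bears a hydroxyl group. N4 is joined to C5, C5 to O6, O6 to C8, and one further ring carbon links C8 back to N4.

The products are `[O:6]=[CH2:5]` and `C=[C:8]1C[N:4]1O`. Reading one side against the other, N4-C8 forms, which closes a three-membered ring. C8-O6 breaks and C5-N4 breaks, which sets C5 and O6 free as a molecule of their own. C5-O6 rises to a double bond.

That leaves several things open. Do the two breaking bonds go along with the new one, or does each take its own turn? Where on the path does the top of the hill lie? How high is it?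

Two conventions are needed to read what comes next. For the energies, the level is B3LYP-D3(BJ)/def2-SVP in the gas phase and the energies are given in electronic energy, unless something else is named; a barrier is counted from the minimum at the reactant end of the path. For the bonds, bond orders are Wiberg bond orders in the IAO basis.

Start on the way up and look at the corner of the ring where nitrogen meets C8 while oxygen is still attached to it. In the calculation, 26% into the stretch of the path in which the bonds change, the electronic energy at B3LYP-D3(BJ)/def2-SVP in the gas phase stands at 76.2 kcal/mol above the minimum at the reactant end of the path; N4-C8 is 1.76 Å long (bond order 0.39), C8-O6 is 1.74 Å long (0.67), C5-N4 is 1.46 Å long (0.94).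

What about the sequence of these changes? As computed, along the path N4-C8 and C8-O6 change together. For the third bond, the one that ties the departing methylene carbon to nitrogen, along the path C5-N4 lags behind N4-C8.

Next comes the location of the summit, and the transition state comes at 38% of the stretch of the path in which the bonds change. By the bonds themselves, judged by how far the bond changes have come, the transition state is central.

Now the height. The path's own top corresponds to a barrier of 83.9 kcal/mol in electronic energy above the minimum at the reactant end of the path at B3LYP-D3(BJ)/def2-SVP in the gas phase. An energy evaluated again on the same geometries yields a barrier of 85.8 kcal/mol in electronic energy above the minimum at the reactant end of the path at ωB97M-V/def2-TZVP//B3LYP-D3(BJ)/def2-SVP in the gas phase.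

What remains to look at is the far end of the path. The questions there are how the small ring stands, how distant O6 is from C8, and how much still holds C5 to N4. At that end, 99% into the stretch of the path in which the bonds change, the electronic energy at B3LYP-D3(BJ)/def2-SVP in the gas phase stands at 53.7 kcal/mol above the minimum at the reactant end of the path; N4-C8 is 1.41 Å long (bond order 1.00), C8-O6 is 2.90 Å long (0.00), C5-N4 is 2.18 Å long (0.18).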